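Let us begin with what sits on the reacting atoms, and draw the alkene first: `C/[CH:9]=[CH:4]\OC(F)(F)F`. C9 carries a methyl group and C4 carries a trifluoromethoxy group, bound through its oxygen. Each of these two alkene carbons also keeps one hydrogen, and the two groups stand cis across the C9-C4 double bond. Now the partner, the dipole `[CH2:7]=[NH+:6][CH2-:2]`. Its two end carbons, C2 and C7, carry hydrogens and nothing else. N6 stands between them with one hydrogen and the formal positive charge, and C2 has the formal negative charge.

We can write the whole change on the board as `[CH2:7]=[NH+:6][CH2-:2].C/[CH:9]=[CH:4]\OC(F)(F)F>>C[C@H:9]1[CH2:7][NH:6][CH2:2][C@H:4]1OC(F)(F)F`. Two bonds form, C7-C9 and C2-C4. C9-C4 drops to a single bond, and so does C7-N6. In the drawn product, the methyl-bearing C9 is joined to C7 and the oxygen-bearing C4 is joined to C2, with N6 linking C2 and C7, and this gives a ring of five atoms.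

So where is the fork? We see no choice in the bonds here, and both paths end in the same drawn product, `C[C@H]1CNC[C@H]1OC(F)(F)F`. The two paths go by the names exo and endo, with the methyl group as the reference for those names.

What might one guess from the drawings alone? The forecaster reasoned that the two paths would differ in side contacts alone. One would expect the two orientations to lie close. The forecaster reasoned that the endo arrangement would bring the oxygen and fluorines of the trifluoromethoxy group over the positively polarized nitrogen and its hydrogen. The forecaster judged that this contact would be favourable and that a compact geometry would be rewarded. The forecaster expected that the endo transition state would lie a little lower than the exo one.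

Unless something else is named, an energy here is an electronic energy at ωB97M-V/def2-TZVP on geometries from B3LYP-D3(BJ)/def2-SVP in the gas phase and a barrier is counted from the separated molecules. Now the two barriers. The blind forecast that the endo path would have the lower barrier does not hold: the barrier in electronic energy above the separated molecules at ωB97M-V/def2-TZVP//B3LYP-D3(BJ)/def2-SVP in the gas phase on the exo path, 1.0 kcal/mol, and that on the endo path, 1.9 kcal/mol, are about the same.

Let us write the difference on the board as well: the barrier in electronic energy above the separated molecules at ωB97M-V/def2-TZVP//B3LYP-D3(BJ)/def2-SVP in the gas phase of the endo path and that of the exo path lie 0.9 kcal/mol apart, which counts as about the same. The exo path and the endo path lie too close to name a winner.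

What do the two saddle points look like, then? In each of them the reacting atoms form a ring of five atoms. To follow the bonds we need a yardstick, and here the bond orders are of Wiberg's kind, in the IAO basis, at B3LYP-D3(BJ)/def2-SVP. We start with the position along the path. The transition state is early in both paths. Then we take the two forming bonds, path by path. C7-C9 and C2-C4 are about equally far along at the exo transition state, and C7-C9 and C2-C4 are about equally far along at the endo transition state. Now we set the two structures side by side. The two paths are about the same in the mean share of their change in bond order that the two forming bonds have made, the share of its change in bond order that C7-C9 has made, the share of its change in bond order that C2-C4 has made and the synchronicity, all at the transition state.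

Both paths close at `C[C@H]1CNC[C@H]1OC(F)(F)F`. For that whole change, the reaction energy in electronic energy between the separate, relaxed molecules of the two sides at ωB97M-V/def2-TZVP//B3LYP-D3(BJ)/def2-SVP in the gas phase on the exo path, -74.0 kcal/mol, and that on the endo path, -74.5 kcal/mol, are about the same.

One more look at the same two saddle points, this time with the energies from the level that supplied the geometries: the barrier in electronic energy above the separated molecules at B3LYP-D3(BJ)/def2-SVP in the gas phase on the exo path, -1.2 kcal/mol, and that on the endo path, -0.4 kcal/mol, are about the same.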